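Notes to self, starting from the drawing and the groups at the reacting atoms: `C[C:7]#[N+:8][C-:2](c1ccc(Br)cc1)[CH:1]=[CH2:6]>>C[C:7]1=[N:8][C:2](c2ccc(Br)cc2)=[CH:1][CH2:6]1`. As drawn, from left to right, this step is a 1,5-electrocyclisation of a C-vinyl nitrile ylide.

Left side: an open chain with the aryl ring as its one ring. C7 carries a methyl group and is triple-bonded to N8, which bears the formal plus charge. N8 is joined to C2, which bears the formal minus charge and two carbon groups: a para-bromophenyl group and the vinyl group made of C1 and C6. C1 has one hydrogen, and C6 is a terminal methylene with two hydrogens. Right side: a neutral five-membered ring of C7, N8, C2, C1 and C6, with no formal charges. C7-C6 is the new bond, joining the nitrile carbon to the methylene end. As drawn, no bond is gone. C7-N8 is drawn triple on the left and double on the right. C1-C6 drops to a single bond, and C2-C1 rises to a double bond. In the ring, C7 is bonded to its methyl group, N8 and C6, while C2 is bonded to the aryl group, N8 and C1.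

The comparison is of electronic energies in the gas phase; both levels are run on one set of geometries, from B3LYP-D3(BJ)/def2-SVP; by reaction energy is meant the difference between the reactant and the product, each at its lowest located minimum. The reaction energy of this step is -48.4 kcal/mol at M06-2X/def2-TZVP, -52.4 kcal/mol at ωB97M-V/def2-TZVP: the reaction energy shifts by -4.0 kcal/mol. Over 99 counted steps of this class, the shift has a median of -3.9 kcal/mol, eight of ten from -4.2 kcal/mol to -3.2 kcal/mol; this step is among those counted and lies inside that span. For a further step in this class, its reaction energy at M06-2X/def2-TZVP less 3.9 kcal/mol stands for the one at ωB97M-V/def2-TZVP; the margin is 0.7 kcal/mol, that span's farthest reach from its median; such a margin covers the move from one level to the other and says nothing of the error left at the second. This step by the rule: -48.4 kcal/mol less 3.9 kcal/mol comes to -52.3 kcal/mol, against -52.4 kcal/mol at ωB97M-V/def2-TZVP, a gap of 0.1 kcal/mol, inside the margin.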